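At the reactant end of the path stand two separate molecules. One is the azide `N#CC[N:2]=[N+:5]=[N-:7]`, whose three nitrogen atoms N2, N5 and N7 form a chain; N2 carries the cyanomethyl group, N5 the formal positive charge and N7, the terminal atom, the formal negative charge. The other is the unsaturated aldehyde `C[C:1](C=O)=[CH2:9]`, in which C1 bears a methyl group and the formyl group, while C9 is an unsubstituted methylene end. The product `C[C@:1]1(C=O)[N:2](CC#N)[N:5]=[N:7][CH2:9]1` is a five-membered ring made of C1, N2, N5, N7 and C9.

Reading the two sets of structures against each other gives the list of changes. N2-C1 forms, and N7-C9 forms. C1-C9 drops to a single bond in the product as drawn. Within the nitrogen chain, N2-N5 drops to a single bond, while N5 and N7 remain joined by a double bond in the ring. At the transition state the reacting atoms form a ring of five atoms, and the carbonyl of the formyl group is s-trans to the reacting C1-C9 double bond.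

Three matters are left open by the drawings. Does the path run through one stage or several? Where on it does the transition state lie? And how high is the climb?

Two conventions are needed for what comes next: the bond orders are of Wiberg's kind, in the IAO basis, and unless something else is named, an energy here is an electronic energy at B3LYP-D3(BJ)/def2-SVP in the gas phase, and a barrier is counted from the complex of the two partners.

On the number of stages, the path has a single stage. The place to look near the start of that stage is the pair of contacts between the ends of the azide and the two carbon atoms of the alkene: 3% into the stretch of the path in which the bonds change, the electronic energy at B3LYP-D3(BJ)/def2-SVP in the gas phase stands at 9.5 kcal/mol above the complex of the two partners; N2-C1 is 2.57 Å long (bond order 0.04), N7-C9 is 2.54 Å long (0.07).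

The next thing to settle is the position of the energy maximum. According to the calculation, the transition state comes at 44% of the stretch of the path in which the bonds change, and judged by how far the bond changes have come, the transition state is early.

Beyond the maximum, the same two contacts are again the quantities to watch, now alongside the energy. In the computed path, 50% into the stretch of the path in which the bonds change, the electronic energy at B3LYP-D3(BJ)/def2-SVP in the gas phase stands at 18.1 kcal/mol above the complex of the two partners; N2-C1 is 2.15 Å long (bond order 0.33), N7-C9 is 1.97 Å long (0.52). How far along does each new bond reach the midpoint of its change? For the bond to the substituted carbon, N2-C1 is half changed at 63% of the stretch of the path in which the bonds change; for the bond to the methylene end, N7-C9 is half changed at 49% of that stretch.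

There remains the height of the climb. The path itself shows a barrier of 18.6 kcal/mol in electronic energy above the complex of the two partners at B3LYP-D3(BJ)/def2-SVP in the gas phase. A single-point evaluation on the same geometries yields a barrier of 22.8 kcal/mol in electronic energy above the complex of the two partners at ωB97M-V/def2-TZVP//B3LYP-D3(BJ)/def2-SVP in the gas phase.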